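`C[N-:7][N+:1]#[C:5]C(F)(F)F.FC(F)(F)C[C:9]#[CH:8]`

The ring in which the bonds change holds five atoms: N7, N1 and C5 from one molecule, C8 and C9 from the other. As drawn, the reaction is `C[N-:7][N+:1]#[C:5]C(F)(F)F.FC(F)(F)C[C:9]#[CH:8]>>C[n:7]1[n:1][c:5](C(F)(F)F)[cH:8][c:9]1CC(F)(F)F`. As drawn, from left to right, this step is a 1,3-dipolar cycloaddition of a nitrile imine to an alkyne.

The molecule `C[N-:7][N+:1]#[C:5]C(F)(F)F` contains the three-atom chain N7, N1, C5. N7 bears a methyl group and a formal negative charge. N1 bears a formal positive charge and is joined to N7 by a single bond and to C5 by a triple bond. C5 carries a trifluoromethyl group. The molecule `FC(F)(F)C[C:9]#[CH:8]` is a terminal alkyne: a triple bond joins C8 to C9, C8 carries one hydrogen, and C9 carries a methylene group bonded to a further trifluoromethyl group.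

The product `C[n:7]1[n:1][c:5](C(F)(F)F)[cH:8][c:9]1CC(F)(F)F` has a five-membered ring with two neighbouring nitrogen atoms, and it bears no formal charge. Its ring runs N7, N1, C5, C8, C9 and back to N7. In that ring C8 stands between C5 and C9, and N1 stands between N7 and C5. Two bonds form, C5-C8 and N7-C9. The bonds C5-N1, N1-N7 and C8-C9 are present on both sides of the drawing, and all three lie in the ring. N7 keeps its methyl group, C5 its trifluoromethyl group, C8 its hydrogen and C9 its methylene group.

Energies from here on belong to one convention: the setting, unless another is named: electronic energy, B3LYP-D3(BJ)/def2-SVP, the gas phase, with a barrier measured from the complex of the two partners. Throughout, the bond orders are of Wiberg's kind, in the IAO basis and the charges are IAO charges.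

The atoms to watch along the path are C5 and C8, and N7 and C9: once 2% of the stretch of the path in which the bonds change lies behind, the electronic energy at B3LYP-D3(BJ)/def2-SVP in the gas phase has come to 8.2 kcal/mol above the complex of the two partners; C5-C8 measures 2.53 Å (bond order 0.08), N7-C9 measures 2.71 Å (0.06). Where does the transition state lie? 19% of the stretch of the path in which the bonds change lies before the transition state. How high does it stand? The calculation places it at a 9.9 kcal/mol barrier in electronic energy above the complex of the two partners at B3LYP-D3(BJ)/def2-SVP in the gas phase, beside a 12.1 kcal/mol barrier in electronic energy above the complex of the two partners at ωB97M-V/def2-TZVP//B3LYP-D3(BJ)/def2-SVP in the gas phase. How far have the two forming bonds come at that transition state? The two forming bonds have made 14% of their change in bond order at the transition state, on average: by that measure (under 40% early, over 60% late) it is early; where it lies on the way, in per cent of the stretch, is another measure. The path runs in one stage.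

Returning to C5, C8, N7 and C9, once 74% of the stretch of the path in which the bonds change lies behind, the electronic energy at B3LYP-D3(BJ)/def2-SVP in the gas phase has come to 44.7 kcal/mol below the complex of the two partners; C5-C8 measures 1.51 Å (bond order 1.11), N7-C9 measures 1.88 Å (0.84). The point at 74% of that stretch is not the path's end: its energy stands 67.0 kcal/mol above the minimum at the product end of the path. The step carries a -111.7 kcal/mol reaction energy in electronic energy between the minima at the two ends of the path at B3LYP-D3(BJ)/def2-SVP in the gas phase.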